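What does this molecule do in this step, and how high is its barrier?

Start with the groups as drawn in `C=[C:9]([O:3]C)[CH2:8][C:2](=C)N>>C=[C:9]=[CH2:8].C=[C:2](N)[O:3]C`: C9 bears a methoxy group through O3 and a double bond to a methylene end, C2 bears an amino group and a double bond to a methylene end, and C8 is the methylene group joined to both.

Sorted by what happens to the bonds, this step stands with steps that start from one molecule, from two public data sets, recomputed at one level, in which likewise a carbon-oxygen bond forms, a carbon-carbon bond breaks, a carbon-oxygen bond breaks and a carbon-carbon single bond becomes a double bond. Membership goes by the changing bonds and by which of them share an atom, not by what else the molecule bears; the largest member has 10 non-hydrogen atoms.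

The reactant is an open chain of five carbons with a double bond at each end. C8 carries two hydrogens, O3 carries a methyl group, and C9 and C2 carry no hydrogen. O3 is linked to C2 through C9 and C8 as drawn. In the same step, the C2-O3 bond forms, the C9-O3 bond breaks, the C8-C2 bond breaks, and C8-C9 rises to a double bond. The reacting atoms C2, O3, C9 and C8 make up a ring of four atoms at the saddle point. One molecule gives two. In `C=[C:9]=[CH2:8]`, which is allene, C9 now bears two double bonds, one to C8 and one to its methylene end, and C8 is a methylene end of its own. In `C=[C:2](N)[O:3]C`, C2 now bears the methoxy group through the new bond to O3, next to its amino group and its methylene end.

In this class one molecule passes through the saddle point; level, geometries and harmonic frequencies: B3LYP-D3(BJ)/def2-SVP; an ideal gas, 298.15 K, 1 atm; barriers count from the minimum at the reactant end of the path. To reach a free energy of activation the electronic barrier is corrected for zero-point energy, for thermal enthalpy and, through minus the temperature times its change, for entropy. In electronic energy the barrier is 95.6 kcal/mol, in free energy 92.2 kcal/mol: this step's correction comes to -3.4 kcal/mol. Over 325 counted steps of the class: a median correction of -2.8 kcal/mol, -4.6 kcal/mol to -1.5 kcal/mol for four in five; this step's correction lies inside that range. The rule to carry over: electronic barrier less 2.8 kcal/mol gives the barrier in free energy, within 1.8 kcal/mol for at least four in five counted steps. For this step the median correction gives 92.8 kcal/mol, the computed barrier 92.2 kcal/mol: a gap of 0.6 kcal/mol, inside the margin.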